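`CCCC(C)(C)[S@H+:1][SiH2-:5]`

Next to the reacting sulfur S1 stands a tertiary carbon bearing two methyl groups and a propyl chain, and the silicon Si5 bears two hydrogens: `CCCC(C)(C)[S@H+:1][SiH2-:5]>>CCCC(C)(C)[S:1][SiH3:5]`. As drawn, from left to right, this step is a shift of a hydrogen from sulfur to silicon in the Lewis adduct of a silylene with a single thiol molecule, the second half of the insertion into the S-H bond, computed in the gas phase. In the reactant, S1 carries a formal positive charge and has three neighbours: the tertiary carbon, Si5 and H1. Si5 carries a formal negative charge and has three neighbours as well, and the two charges cancel, leaving the molecule neutral overall. The reacting atoms S1 and Si5 are directly bonded, and H1 is attached to S1 alone. As drawn, S1-H1 breaks and Si5-H1 forms. The product `CCCC(C)(C)[S:1][SiH3:5]` is new in its Si5-H1 bond: Si5 now bears three hydrogens and no formal charge, and S1, also uncharged, bears just the tertiary carbon and Si5. B3LYP-D3(BJ)/def2-SVP for energies, geometries and harmonic frequencies alike, an ideal gas at 298.15 K and 1 atm; in this class one molecule passes through the saddle point, and barriers count from the reactant at its lowest located minimum. Zero-point energy, thermal enthalpy and entropy all change on the way up; the first two changes, and minus the temperature times the third, make the electronic barrier a free energy of activation. On this step a correction of -2.3 kcal/mol links the electronic barrier, 18.8 kcal/mol, to the barrier in free energy, 16.5 kcal/mol. In the 141 steps counted for this class the median correction is -2.2 kcal/mol, four in five from -2.8 kcal/mol to -1.7 kcal/mol; this step's correction lies inside that range. With 2.2 kcal/mol taken off, the electronic barrier met the barrier in free energy within 0.6 kcal/mol in at least four of five counted steps; the same serves for a further step of the class. For this step the median correction gives 16.6 kcal/mol, the computed barrier 16.5 kcal/mol: a gap of 0.1 kcal/mol, inside the margin.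

How often such an estimate holds was counted on some computed cases of the class; for further cases it may hold less often.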